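Come with me to the reactant end of the path, where each partner still has every bond exactly as drawn. On one side you have the aryl azide `[N-]=[N+]=Nc1ccc(C(F)(F)F)cc1`, and on the other the terminal alkyne `C#CCOC(F)(F)F`. With labels on the reacting atoms, the step reads `FC(F)(F)c1ccc([N:8]=[N+:4]=[N-:5])cc1.FC(F)(F)OC[C:3]#[CH:1]>>FC(F)(F)OC[c:3]1[n:5][n:4][n:8](-c2ccc(C(F)(F)F)cc2)[cH:1]1`. As drawn, from left to right, this step is a 1,3-dipolar cycloaddition of an azide to an alkyne.

Now take the labels one at a time, and draw them for yourself as we go. The azide is a chain of three nitrogens. N8 carries the aromatic ring, and the para position of that ring bears a trifluoromethyl group. N4 is the central nitrogen, with a formal positive charge, and N5 is the terminal nitrogen, with a formal negative charge. In the alkyne, C1 carries the hydrogen and C3 carries the methylene group. That methylene group leads through an oxygen to a second trifluoromethyl group.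

Compare the two sides of the arrow and you can see what has to be made. Two bonds form, N8-C1 and N5-C3. The drawn product holds a five-membered ring of three nitrogens and two carbons. In that drawing, the aromatic ring stays on N8, C1 keeps its hydrogen, and C3 keeps its methylene group.

Before we walk the path, you need two conventions. First, unless something else is named, an energy here is an electronic energy at B3LYP-D3(BJ)/def2-SVP in the gas phase and a barrier is counted from the complex of the two partners. Second, by bond order is meant the Wiberg bond order in the IAO basis.

How do N8-C1 and N5-C3 stand at a point on the climb? The point at 24% of the stretch of the path in which the bonds change has an electronic energy at B3LYP-D3(BJ)/def2-SVP in the gas phase of 19.6 kcal/mol above the complex of the two partners, with 2.26 Å for N8-C1 (bond order 0.20), 2.27 Å for N5-C3 (0.21).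

Where does the transition state lie? 31% of the stretch of the path in which the bonds change lies before the transition state.

How far have the forming bonds come there? The two forming bonds have made 22% of their change in bond order at the transition state, on average: by that measure (under 40% early, over 60% late) it is early; where it lies on the way, in per cent of the stretch, is another measure.

And how high is that transition state? The calculation gives a barrier of 20.0 kcal/mol in electronic energy above the complex of the two partners at B3LYP-D3(BJ)/def2-SVP in the gas phase. Right beside it stands a barrier of 23.1 kcal/mol in electronic energy above the complex of the two partners at ωB97M-V/def2-TZVP//B3LYP-D3(BJ)/def2-SVP in the gas phase.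

Now cross to the far side of the pass. How do N8-C1 and N5-C3 stand at the last point we will visit? The point at 99% of the stretch of the path in which the bonds change has an electronic energy at B3LYP-D3(BJ)/def2-SVP in the gas phase of 42.5 kcal/mol below the complex of the two partners, with 1.45 Å for N8-C1 (bond order 1.17), 1.39 Å for N5-C3 (1.26).

Mark this: the point at 99% of that stretch is not the path's end: its energy stands 23.4 kcal/mol above the minimum at the product end of the path. The step as a whole carries a -65.9 kcal/mol reaction energy in electronic energy between the minima at the two ends of the path at B3LYP-D3(BJ)/def2-SVP in the gas phase.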